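In `CC(=O)c1ccc([C:5](=[O:9])/[CH:4]=[C:2](/C)[O:3][SiH3:1])cc1>>CC(=O)c1ccc(/[C:5]([O:9][SiH3:1])=[CH:4]/[C:2](C)=[O:3])cc1`, the bond to be made is O9-Si1 and the bond to be broken is O3-Si1. As drawn, from left to right, this step is a 1,5-shift of a silyl group between the two oxygens of a silyl enol ether of a 1,3-dicarbonyl compound. The reactant `CC(=O)c1ccc([C:5](=[O:9])/[CH:4]=[C:2](/C)[O:3][SiH3:1])cc1` is a benzene ring with two groups para to each other. One is an acetyl group, which carries no label and has no bond on the list of changes. The other group starts at C5, a ketone carbon joined to the ring, double-bonded to O9 and single-bonded to C4. C4 bears one hydrogen and is double-bonded to C2. C2 bears a methyl group and O3, and O3 is single-bonded to Si1. Si1 carries three hydrogens, and O3 is its one oxygen. The reacting chain therefore runs O9, C5, C4, C2, O3, with the silyl group at the O3 end and a carbonyl oxygen at the O9 end. Si1 has to pass from one end of that chain to the other, and the four bonds of the chain change with it. O9-C5 drops to a single bond and C5-C4 rises to a double bond. C4-C2 drops to a single bond and C2-O3 rises to a double bond. New in the product `C[C:2](=[O:3])/[CH:4]=[C:5](\[O:9][SiH3:1])c1ccc(C(C)=O)cc1` are the O9-Si1 bond, the double bond between C5 and C4, and a methyl ketone at C2 with O3 as its oxygen; C5 now bears the benzene ring, O9 and C4. Gas phase, electronic energies, barriers from the reactant at its lowest located minimum; the geometries come from B3LYP-D3(BJ)/def2-SVP. 4.5 kcal/mol at B3LYP-D3(BJ)/def2-SVP, 4.5 kcal/mol at ωB97M-V/def2-TZVP: this step's barrier moves by 0.0 kcal/mol between the two. In its class, 49 steps computed alike, the same change comes to +0.1 kcal/mol in the median and to between -0.5 kcal/mol and +0.5 kcal/mol in eight of ten: this step lies inside that span. A small median move, +0.1 kcal/mol: on a next step of this class computed alike allow for 0.6 kcal/mol around the barrier at B3LYP-D3(BJ)/def2-SVP with the median added: so near the sum came to the barrier at ωB97M-V/def2-TZVP in eight of ten or more of these steps. For this step the sum is 4.6 kcal/mol and the barrier at ωB97M-V/def2-TZVP 4.5 kcal/mol: 0.1 kcal/mol apart, within the allowance.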